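Bonds to make and break, straight off the drawing `CC(C)(C)[C:6]1=[CH:5][CH:3]=[CH:1][CH2:7][S:9]1>>CC(C)(C)[C:6](/[CH:5]=[CH:3]\[CH:1]=[CH2:7])=[S:9]`: S9-C7 breaks, and no pair of atoms that starts apart becomes bonded. As drawn, from left to right, this step is a six-electron ring opening of a 2H-thiopyran, in which the bond from sulfur to the saturated ring carbon breaks, to an open-chain thiocarbonyl compound with a cis middle double bond. Left side: the ring runs S9, C6, C5, C3, C1, C7 and closes back onto S9. C5-C6 and C1-C3 are drawn double, with C3-C5 single between them, and S9-C6 and C7-C1 are drawn single. C7 is the saturated ring carbon, with two hydrogens; C1, C3 and C5 carry one hydrogen each. C6 bears a tert-butyl group, and S9 has no substituent of its own. Right side: an open chain, running C7, C1, C3, C5, C6, with S9 at the end on C6. S9-C6 rises to a double bond, which is the thiocarbonyl group, and S9 is now bonded to C6 alone. C7-C1 rises to a double bond, and C7 is a methylene end. C3-C5 rises to a double bond, the cis one in the middle of the chain. C1-C3 drops to a single bond, and C5-C6 drops to a single bond. One set of geometries, optimised at B3LYP-D3(BJ)/def2-SVP, serves both levels; all energies are electronic energies in the gas phase; a reaction energy is the difference between the reactant and the product, each at its lowest located minimum. This step's reaction energy reads 14.3 kcal/mol at B3LYP/def2-SVP and 15.9 kcal/mol at B3LYP-D3(BJ)/def2-SVP; that is a shift of +1.6 kcal/mol. In this class, with 290 steps counted, the same change of level shifts the reaction energy by +2.7 kcal/mol in the median, by +1.4 kcal/mol to +4.0 kcal/mol in eight of ten; this step is among those counted and lies inside that span. As to a further step of the class, the class's rule gives that step's reaction energy at B3LYP-D3(BJ)/def2-SVP as the one at B3LYP/def2-SVP plus 2.7 kcal/mol; 1.3 kcal/mol is the margin, as far as that span reaches from the median; the margin tells how well the one level can stand in for the other in this class, not how accurate either is. Applied to this step, the rule turns 14.3 kcal/mol into 17.0 kcal/mol (plus 2.7 kcal/mol), where B3LYP-D3(BJ)/def2-SVP gives 15.9 kcal/mol; the two values lie 1.1 kcal/mol apart, inside the margin.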